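Question: how does the transfer of a cyano group and a hydrogen atom from `N#CCO` to `C=CC#N` run along its path, where does the transition state lie, and how high is the barrier?

Start with the drawn structures. In `N#[C:7][CH2:2][OH:1]` the methylene carbon C2 carries the hydroxyl oxygen O1, which bears H1, and the cyano carbon C7. In `C=C[C:4]#[N:9]` the nitrile carbon C4 carries a vinyl group and is triply bonded to N9. The products are `[O:1]=[CH2:2]` and `C=C/[C:4](=[N:9]/[H])[C:7]#N`. Two bonds form, C4-C7 and N9-H1. Two bonds break, C2-C7 and O1-H1. C2-O1 rises to a double bond, and C4-N9 drops to a double bond. The whole change is `N#[C:7][CH2:2][OH:1].C=C[C:4]#[N:9]>>[O:1]=[CH2:2].C=C/[C:4](=[N:9]/[H])[C:7]#N`, and the reacting atoms H1, O1, C2, C7, C4 and N9 make up a ring of six atoms at the transition state.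

What would one expect from these structures alone? The forecaster reasoned that the new carbonyl group helps the fragmentation, but it thought that attack on a nitrile carbon should be costly. It reasoned that a linear nitrile inside the ring would align poorly, so the barrier was expected to be large. The forecaster thought that the hydroxyl hydrogen should be the easiest atom to move. It reasoned that this shift would make C4 open to attack and would weaken the bond from C2 to C7, so O1-H1 was expected to change before C4-C7. The forecaster judged that bond making on the nitrile would be hard and that the reaction would probably cost energy overall, so the transition state should be central. It expected a single stage, since it thought that the two shifts should be coupled through the same ring.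

Now the path, from the reactant end. Two conventions are needed: what follows is electronic energy at B3LYP-D3(BJ)/def2-SVP in the gas phase wherever nothing else is named, with each barrier counted from the complex of the two partners, and charges are IAO charges and bond orders are Wiberg bond orders in the IAO basis. On the way up, look at the distance between the two cyano carbons and at the place of H1 between O1 and N9: at 27% of the stretch of the path in which the bonds change the electronic energy at B3LYP-D3(BJ)/def2-SVP in the gas phase is 35.2 kcal/mol above the complex of the two partners, with C4-C7 at 2.09 Å (bond order 0.20), N9-H1 at 1.56 Å (0.17), C2-C7 at 1.53 Å (0.95), O1-H1 at 0.99 Å (0.70).

Where does the top lie? The transition state comes at 55% of the stretch of the path in which the bonds change. There the calculation finds a 53.8 kcal/mol barrier in electronic energy above the complex of the two partners at B3LYP-D3(BJ)/def2-SVP in the gas phase. A single-point energy on the same geometry yields a 65.8 kcal/mol barrier in electronic energy above the complex of the two partners at ωB97M-V/def2-TZVP//B3LYP-D3(BJ)/def2-SVP in the gas phase. On the height, the blind forecast of 40.0 kcal/mol for the barrier in electronic energy above the complex of the two partners at B3LYP-D3(BJ)/def2-SVP in the gas phase was 13.8 kcal/mol too low. As to the place of the top, the blind forecast that the transition state would be central holds: judged by how far the bond changes have come, the transition state is central.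

Beyond the top, look at how C7 stands between C2 and C4 and at where H1 has come to rest: at 74% of the stretch of the path in which the bonds change the electronic energy at B3LYP-D3(BJ)/def2-SVP in the gas phase is 42.5 kcal/mol above the complex of the two partners, with C4-C7 at 1.57 Å (bond order 0.89), N9-H1 at 1.03 Å (0.77), C2-C7 at 2.00 Å (0.28), O1-H1 at 1.53 Å (0.13).

Do the bonds change one after the other? The blind forecast that O1-H1 would change before C4-C7 along the path stays open: the calculation does not settle it. For the shape of the path, the forecast that the path would run in one stage holds: the path has a single stage.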